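`CC(=O)/[N+:5](=[N:9]/C)[CH2-:6].[H][H]`

Notes to self on the dihydrogen addition. The ring in which everything happens has five atoms: C6, N5, N9, Ha and Hb. Three of them come from `CC(=O)/[N+:5](=[N:9]/C)[CH2-:6]`, where the methylene carbon C6 carries the formal negative charge, N5 the formal positive charge, and N5 is drawn with a double bond to N9. N5 also holds the acetyl group, and N9 holds a methyl group. The other two ring atoms are the two hydrogens of `[H][H]`.

The product is `CC(=O)[N:5]([NH:9]C)[CH3:6]`. Reading the two sides against each other gives the list of changes. C6-Hb forms, which turns the methylene end into a methyl group. N9-Ha forms, which puts a hydrogen on the outer nitrogen. Ha-Hb breaks. N5 itself takes no hydrogen; it only bridges C6 and N9 in the ring. The formal charges on C6 and N5 are gone in the product.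

Questions to carry along the path. Where does the transition state lie in the stretch in which the bonds change? How high is it? Does the hydrogen molecule come apart while the new bonds to its atoms are made, or is there a sequence?

Two conventions to fix for all that comes below: bond orders are Wiberg bond orders in the IAO basis and charges are IAO charges. And for the energies, barriers are counted from the complex of the two partners; unless something else is named they are given in electronic energy, in the gas phase, at B3LYP-D3(BJ)/def2-SVP.

Start near the reactant end, and look at how close each hydrogen stands to its future partner atom and at what is left of the link between the hydrogens. The calculation gives that at 27% of the stretch of the path in which the bonds change the electronic energy at B3LYP-D3(BJ)/def2-SVP in the gas phase is 13.3 kcal/mol above the complex of the two partners, with C6-Hb at 2.07 Å (bond order 0.11), N9-Ha at 1.88 Å (0.12), Ha-Hb at 0.79 Å (0.86).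

Next thing to look at is the top of the profile, with the same three contacts: the carbon end, the nitrogen end, and the pair of hydrogens between them. On its location, the transition state comes at 56% of the stretch of the path in which the bonds change. There the calculation has this geometry: at 56% of the stretch of the path in which the bonds change the electronic energy at B3LYP-D3(BJ)/def2-SVP in the gas phase is 18.6 kcal/mol above the complex of the two partners, with C6-Hb at 1.76 Å (bond order 0.32), N9-Ha at 1.58 Å (0.32), Ha-Hb at 0.92 Å (0.61). To compare the three changes at that spot, at the transition state, C6-Hb, N9-Ha and Ha-Hb are about equally far along.

Now the height as a single quantity. The calculation gives a barrier of 18.6 kcal/mol in electronic energy above the complex of the two partners at B3LYP-D3(BJ)/def2-SVP in the gas phase. A single-point energy on the same geometry gives a barrier of 20.7 kcal/mol in electronic energy above the complex of the two partners at ωB97M-V/def2-TZVP//B3LYP-D3(BJ)/def2-SVP in the gas phase.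

That leaves the question of sequence. For the carbon end, the calculation finds that along the path Ha-Hb and C6-Hb change together. For the nitrogen end, it finds that along the path Ha-Hb and N9-Ha change together.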